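The bonds to make and to change can be read from `CC[C:8]#[N+:5][CH2-:4].C[C:3]#[C:9]Br>>CC[C:8]1=[N:5][CH2:4][C:9](Br)=[C:3]1C`: C8-C3 and C4-C9 are new, the C3-C9 triple bond becomes a double bond, and no bond is drawn as breaking outright. As drawn, from left to right, this step is a 1,3-dipolar cycloaddition of a nitrile ylide to an alkyne. One molecule, `CC[C:8]#[N+:5][CH2-:4]`, is an open chain with C8, N5 and C4 in a row. C8 carries an ethyl group and is tied to N5 by a triple bond. N5 bears a formal positive charge and has two neighbours, C8 and C4. C4 is a methylene end with two hydrogens and the formal negative charge. The other molecule, `C[C:3]#[C:9]Br`, is an alkyne: C3 carries a methyl group, C9 carries a bromine, and the triple bond joins these two carbons. Neither molecule has a ring. The two ends of the chain, C8 and C4, are the atoms that meet the alkyne. C8 bonds to C3, the alkyne carbon with the methyl group, and C4 bonds to C9, the alkyne carbon with the bromine. The formal charges are gone in `CC[C:8]1=[N:5][CH2:4][C:9](Br)=[C:3]1C`, which is neutral as drawn. New in it is a ring of five atoms, C8, N5, C4, C9 and C3, and the carbon-nitrogen triple bond of the chain appears there as a double bond. C8 now bears the ethyl group and two ring bonds, one of them double, C3 the methyl group, C9 the bromine, and C4 stands in the ring as a methylene.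

The geometries come from B3LYP-D3(BJ)/def2-SVP; the barriers, electronic energies in the gas phase, count from the separated molecules. +2.4 kcal/mol: by so much this step's barrier moves from B3LYP-D3(BJ)/def2-SVP, 6.2 kcal/mol, to ωB97M-V/def2-TZVP, 8.6 kcal/mol. That move has a median of +3.0 kcal/mol in its class (31 steps computed alike) and runs from +2.4 kcal/mol to +4.9 kcal/mol in eight of ten: this step lies at the lower edge of that span. For a next step of this class computed alike: add the class's median to the barrier at B3LYP-D3(BJ)/def2-SVP and allow for 1.9 kcal/mol: in eight of ten or more of these steps the sum lay that near the barrier at ωB97M-V/def2-TZVP. This step's own sum, 9.2 kcal/mol, misses its barrier at ωB97M-V/def2-TZVP by 0.6 kcal/mol: within the allowance; with nothing added the two barriers lie 2.4 kcal/mol apart; this step is one of the 31 steps counted.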